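Bonds first, for `C[C:5]1(C)[C:6](=O)[O:2][C@H:7]1c1ncco1>>C[C:5](C)=[CH:7]c1ncco1.O=[C:6]=[O:2]`: C5-C6 and C7-O2 are the two that break, and no pair of atoms that starts apart has to be joined. The reactant has a four-membered ring that contains an ester group. Its ring atoms, in order, are C5, C6, O2 and C7. C6 is the carbonyl carbon: it holds the carbonyl oxygen outside the ring and is singly bonded to O2 inside it. C5 is the carbon on the other side of C6 and carries two methyl groups, with no hydrogen on it. C7 sits between O2 and C5 and carries one hydrogen and an oxazole ring, attached through the oxazole carbon that lies between its nitrogen and its oxygen. C7 is also the one stereocentre as drawn. Cutting the two bonds splits the ring into two separate molecules. C5-C7 rises to a double bond, which makes an alkene out of the two carbons. O2-C6 rises to a double bond as well, and C6, now with two doubly bonded oxygens, leaves as carbon dioxide.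

For this reaction's class there is a card (the numbers of one class's reactions, counted together), made from 33 reactions that we computed ourselves; as drawn, each is a loss of carbon dioxide from a beta-lactone ([2+2] cycloreversion to an alkene); without exception they start from a 4,4-disubstituted, 3-substituted, 4-substituted or 3,3,4-trisubstituted beta-lactone. Measured from the minimum at the reactant end of the path, every barrier here is an electronic energy at ωB97M-V/def2-TZVP//B3LYP-D3(BJ)/def2-SVP in the gas phase. Half of the card's barriers lie under 41.7 kcal/mol, half over it; the middle eight tenths reach from 34.9 kcal/mol to 47.1 kcal/mol. With each member left out in turn, the median of the others misses its barrier by 3.9 kcal/mol on the mean and comes within two kcal/mol for 21% of them. For this reaction, left out of the count, the card says 41.4 kcal/mol. 41.7 kcal/mol is the barrier from this reaction's own calculation. The range of eight in ten of the card's barriers has this one inside it. Estimate and calculation lie 0.3 kcal/mol apart, the estimate too low; on the mean the card errs by 3.9 kcal/mol, so this miss is the smaller. At the saddle point, C5-C6 spans 1.68 Å to 1.75 Å over the card's middle eight tenths, is estimated at 1.73 Å and calculated at 1.73 Å; C7-O2 spans 2.19 Å to 2.30 Å over the card's middle eight tenths, is estimated at 2.23 Å and calculated at 2.21 Å.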